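The moving part in each structure of this set is a single bond between a pair of aromatic rings, and the motion is a rotation about that bond. Each shows a turn about the bond between two aromatic rings, by way of the flat form. The substituents elsewhere on the rings vary from one structure to the next. The origin of both geometries and energies is a neural network potential, OrbMol v2.

The first structure is `c1cc(ccc1Cl)[C@@](c1[cH:7][c:1]2c(cc1)n(C)c([cH:5][c:4]2-[c:2]1[cH:6]ccc[c:3]1C(F)(F)F)=O)(c1cncn1C)OC` (case A). Its axis, C4-C2, links a quinolinone, methylated on the ring nitrogen, to a benzene ring. On the benzo ring of the quinolinone, a single carbon carries a methoxy group, a chlorophenyl ring and a methylimidazole ring. Next to the axis of case A, C1 belongs to a fused ring, C5 bears a hydrogen, C3 bears a trifluoromethyl group and C6 bears a hydrogen.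

The second structure is `C1CC[C@@H](N1C#N)C(n1c2cc[cH:10][c:12](-[c:16]3[cH:15]n(n[c:14]3C(F)(F)F)CCC#C)[c:11]2[cH:9]c1)=O` (case B). Here C12-C16 links the benzo ring of an indole to a pyrazole. The indole nitrogen carries a carbonyl group joined to a pyrrolidine whose ring nitrogen bears a cyano group, and a pyrazole nitrogen carries a butynyl chain. Of the four atoms beside the axis of case B, C11 belongs to a fused ring, C10 bears a hydrogen, C14 bears a trifluoromethyl group and C15 bears a hydrogen.

The third structure is `F[C:17]([c:23]1ncn[cH:25][c:22]1-[c:20]1[cH:24]cnc2n(n[cH:18][c:21]21)-c1ccc(F)cc1)(F)F` (case C). In this molecule C20-C22 links the pyridine ring of a pyrazolopyridine to a pyrimidine, and a fluorophenyl ring sits on a pyrazole nitrogen. Of the four atoms beside the axis of case C, C23 bears a trifluoromethyl group, C25 bears a hydrogen, C21 belongs to a fused ring and C24 bears a hydrogen.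

How do the barriers to this passage rank across the set?

The geometry of each passage comes first, beginning with the quinolinone and its benzene ring. In the flat form of case A C1 lines up with C6, and C5 with C3. In the form it leaves the twist of one ring against the other of case A is about 85°, at the saddle point 10°, in the form it reaches about 85°. Where C1 of case A passes C6, H7···H6 closes to 1.71 Å in the transition structure.

The indole and the pyrazole pass next. At the transition state C11 of case B faces C15 and C10 faces C14. The twist about C12-C16 of case B reads 0° at the saddle point, against about 50° in the form it leaves and about 50° in the form it reaches. Where C11 of case B passes C15, the nearest approach is H9···H15 at 1.84 Å.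

The pyrazolopyridine and the pyrimidine pass last. At the saddle point C21 of case C faces C25 and C24 faces C23. The twist of one ring against the other of case C moves from about 60° through 1° at the transition state to about 65°. On the edge where C21 of case C faces C25, the closest contact at the transition state is H18···H25 at 1.75 Å. A turn about C23-C17 of case C comes with the motion.

The potential approximates ωB97M-V in def2-TZVPD. The energies follow.

Counting starts at the starting form, with gas-phase electronic energy. The quinolinone path crosses a saddle point 24.9 kcal/mol above the start for case A. Each barrier comes from one starting conformer only. End minus start of case A comes to 0.8 kcal/mol, and the two count as level.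

The indole compound passes through a saddle point 5.3 kcal/mol above the start for case B. The end minus the start of case B is 0.4 kcal/mol, too little to call one the lower.

The pyrimidine compound requires a barrier of 11.4 kcal/mol for case C. End minus start of case C is 0.0 kcal/mol, too little to call one the lower. A single way over the top was located in each molecule, and more may exist.

These values answer the opening question. Ranked by rising barrier: case B, case C, case A. This order applies to the complete structures as drawn. These molecules differ in more than the groups beside the axis.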